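A: Both sides of the step share one drawing, `c12CCN(Cc3c(cc(C)cc3)C)Cc1c(n([CH2:3][C@H:6]1[CH2:7][N:2]([CH2:5]C(C)C)[CH2:8][CH2:4][CH2:1]1)c(n2Cc1c(F)cccc1F)=O)=O`, with every bond in place and with the fused dione, the difluorobenzyl group and the dimethylbenzyl group carried along untouched.

B: Then what moves?

A: The ring that runs through C6, C7, N2, C8, C4 and C1, where C3 on C6 leads to the dione and C5 on N2 begins the isobutyl tail. No bond forms or breaks: this is a piperidine ring moving out of its chair.

B: Where do the geometries come from?

A: Both geometries and energies rest on OrbMol v2, which is a neural network potential.

B: Which chair is the start?

A: The chair is the one in which C3 on C6 is equatorial and C5 on N2 is axial. Whether this chair is the lower of the two was not computed.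

B: And where does the step finish?

A: The two minima are a chair and a twist-boat.

B: A forecaster saw only the drawing and the motion, and took a plain six-membered ring with one nitrogen as the baseline, with its usual climb to a half-chair-like crest and its usual twist-boat above the chair. This chair looked poor to the forecaster, for C5 sat axial against the axial hydrogens on C6 and C4, with the branched tail adding to the crowding. Leaving the chair seemed to relieve much of that strain, since the twist-boat could turn C5 toward a pseudo-equatorial position, and the forecaster placed both the barrier and the end energy below those of the plain ring. C3 on C6, carrying the large dione, was thought to stay roughly pseudo-equatorial at little cost, despite some possible gauche contact. The nitrogen, with its easy pyramid and softer torsions, seemed to trim the barrier a little further. Folded contacts between the tail and the distant aromatic groups were judged to be about the same at both ends. The forecaster then committed to one figure for the barrier and one for the end.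

A: Now the calculation. Barriers start from the starting form, in gas-phase electronic energy, where nothing else is named. From the chair it finds a climb of 10.3 kcal/mol in electronic energy to the saddle point. A single starting conformer stands behind the barrier.

B: How did the forecast do on that climb?

A: The guess for the barrier in electronic energy, 8.5 kcal/mol, ended up 1.8 kcal/mol too low. The calculation also gives 10.5 kcal/mol as the free energy of activation at 298 K (low modes treated after Grimme).

B: And the end of the step?

A: The end lies 6.6 kcal/mol above the start in electronic energy. For the end minus the start in electronic energy the forecast was 3.5 kcal/mol, 3.1 kcal/mol too low. The free energy of the step at 298 K comes to 6.4 kcal/mol. From the twist-boat there remains a barrier of 3.7 kcal/mol in electronic energy for the way back.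

B: What does the ring look like at the top?

A: The total pucker of the ring reads 0.57 Å in the transition structure, against 0.56 Å in the chair and 0.75 Å in the twist-boat. The total of the bond angles around N2 reads 336° in the transition state, against about 335° in the chair and about 340° in the twist-boat.

B: What was the method trained on?

A: The potential imitates ωB97M-V with def2-TZVPD.

B: And the other chair?

A: The step stops short of the inverted chair, which was not calculated.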